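`COC(=O)C[N+:1](=[CH2:5])[O-:4].N#CC[CH:7]=[CH2:3]`

Two bonds have to be made: C5-C3 forms and O4-C7 forms. No bond is marked as one that breaks. In the drawn structures C5-N1 drops to a single bond, and C3-C7 drops to a single bond.

Who brings which atoms? The first reactant, `COC(=O)C[N+:1](=[CH2:5])[O-:4]`, carries C5, N1 and O4 in a row: a methylene end, a positively charged nitrogen that also bears the chain with the methyl ester group, and a negatively charged oxygen. The second, `N#CC[CH:7]=[CH2:3]`, brings the alkene carbons C3 and C7. C3 is the methylene end, and C7 bears the chain that ends in the cyano group.

What does the joining give? The product `COC(=O)C[N:1]1[CH2:5][CH2:3][C@H:7](CC#N)[O:4]1` holds a ring of five members, and the cyano-bearing chain stands on the carbon next to the ring oxygen. At the saddle point the reacting atoms form a ring of five atoms, and its shape is exo.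

How high does this saddle point lie? A number answers that only once its terms are fixed. For the rest of this text, what follows is electronic energy at ωB97M-V/def2-TZVP on geometries from B3LYP-D3(BJ)/def2-SVP in the gas phase wherever nothing else is named, with each barrier counted from the separated molecules.

On these terms the cycloaddition has a 7.3 kcal/mol barrier in electronic energy above the separated molecules at ωB97M-V/def2-TZVP//B3LYP-D3(BJ)/def2-SVP in the gas phase.

What do other levels make of the very same geometries? Set side by side, on the geometries optimised at B3LYP-D3(BJ)/def2-SVP, the saddle point's and those of the minima on both sides, the barrier in electronic energy above the separated molecules in the gas phase comes to 1.8 kcal/mol at B3LYP-D3(BJ)/def2-SVP, 8.4 kcal/mol at B3LYP/6-31G(d), 1.1 kcal/mol at B3LYP-D3(BJ)/6-31G(d), 2.9 kcal/mol at M06-2X/6-31G(d) and 7.3 kcal/mol at ωB97M-V/def2-TZVP.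

How does each of the two neighbouring levels stand against the level that produced the geometries? For one of them, going from B3LYP-D3(BJ)/def2-SVP to B3LYP/6-31G(d)//B3LYP-D3(BJ)/def2-SVP, in electronic energy in the gas phase, raises the barrier, counted from the separated molecules, by 6.6 kcal/mol.

For the other, going from B3LYP-D3(BJ)/def2-SVP to B3LYP-D3(BJ)/6-31G(d)//B3LYP-D3(BJ)/def2-SVP, in electronic energy in the gas phase, moves the barrier, counted from the separated molecules, by 0.7 kcal/mol, which counts as about the same.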